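`C[C:1]1=[CH:4][S:5][C@H:6]1C1CC1>>C/[C:1]([CH:4]=[S:5])=[CH:6]\C1CC1`

`CC(C)O[C@@H:6]1[C:1](C)=[CH:4][S:5]1>>CC(C)O/[CH:6]=[C:1](\C)[CH:4]=[S:5]`

Each of the two reactions drawn here, read from left to right, is a four-electron ring opening of a 2H-thiete.

One group separates the two structures: the cyclopropyl member has a cyclopropyl ring on C6, and the isopropoxy member has an isopropoxy group there, attached through its oxygen. Everything else in the drawings is the same. Each starting molecule is a four-membered ring of one sulfur and three carbons, with one double bond in the ring and a methyl group on one end of that double bond. C1 bears the methyl group and is double-bonded to C4, C4 is bonded to S5, and C6 links S5 back to C1, carrying one hydrogen and the varied group. In both reactions S5-C6 breaks. S5-C4 rises to a double bond, C1-C6 rises to a double bond, and C4-C1 drops to a single bond. The varied group sits directly on C6, one end of the breaking bond. Each product is an open-chain thioaldehyde: S5 is doubly bonded to C4 at the chain end, C4 is attached to C1, and the alkene C1-C6 carries the methyl group on C1 and the varied group on C6.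

Each structure is the one optimised in the gas phase, with the solvent model added by a single-point calculation; which barrier is the lower is said only for gaps over 1.0 kcal/mol; the kind of energy and the level stay the same throughout: electronic energy, at B3LYP-D3(BJ)/def2-SVP; the zero of both barriers is the reactant at its lowest located minimum.

The cyclopropyl member comes to a barrier of 19.5 kcal/mol in the gas phase, the isopropoxy member to one of 8.8 kcal/mol; the isopropoxy member's is the lower by 10.7 kcal/mol.

In a conductor-like polarizable continuum model of acetonitrile the barrier is 16.9 kcal/mol for the cyclopropyl member and 6.4 kcal/mol for the isopropoxy member: the isopropoxy member has the lower barrier, by 10.5 kcal/mol.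

With the change of medium the cyclopropyl member's barrier moves by -2.6 kcal/mol and the isopropoxy member's by -2.4 kcal/mol; the isopropoxy member's barrier less the cyclopropyl member's makes a gap of -10.7 kcal/mol before the change and of -10.5 kcal/mol after, a move of 0.2 kcal/mol.

Taking the counted pairs of the class together, 114 pairs of 91 reactions, a barrier's move has a median size of 1.2 kcal/mol, a gap's move one of 0.4 kcal/mol, and eight of ten gaps move by no more than 0.9 kcal/mol; where the gap is called in the gas phase, in 72 pairs, the order holds in the conductor-like model of acetonitrile in 67, turns in none and is too close to call in 5; this pair is one of those counted.

With a further pair of the class in view, the gap in the conductor-like model of acetonitrile is usually found within 0.9 kcal/mol of the gap in the gas phase; against a gap's 0.4 kcal/mol, a barrier's own median move is 1.2 kcal/mol: twice as much or more; the 0.9 kcal/mol comes from the spread of the gaps' moves and says nothing of the error of the continuum model.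

The gap of this pair moves by 0.2 kcal/mol, which lies within the 0.9 kcal/mol that covers eight cases of ten; the isopropoxy member has the lower barrier in the gas phase and in the conductor-like model of acetonitrile alike: the order holds.

How often such an estimate holds was counted on some computed cases of the class; for further cases it may hold less often.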